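`Cl[C:2]#[N+:6][N-:9]c1ccccc1.c1coc([C:8]#[CH:1])n1`

Chlorine sits on C2 and a phenyl group on N9 at the two ends of the nitrile imine, while the alkyne carries an oxazole ring on C8 and a hydrogen on C1; the reaction as drawn is `Cl[C:2]#[N+:6][N-:9]c1ccccc1.c1coc([C:8]#[CH:1])n1>>Cl[c:2]1[n:6][n:9](-c2ccccc2)[c:8](-c2ncco2)[cH:1]1`. As drawn, from left to right, this step is a 1,3-dipolar cycloaddition of a nitrile imine to an alkyne. The reacting part of the nitrile imine `Cl[C:2]#[N+:6][N-:9]c1ccccc1` is the three-atom chain C2, N6, N9, with a triple bond C2-N6, a formal positive charge on N6 and a formal negative charge on N9. The alkyne `[CH:1]#[C:8]c1ncco1` is terminal, and its triple bond C1-C8 is attached to the oxazole ring through the ring carbon that lies between the ring oxygen and the ring nitrogen. The product side holds one molecule, the pyrazole `Cl[c:2]1[cH:1][c:8](-c2ncco2)[n:9](-c2ccccc2)[n:6]1`, which has no formal charges. Two bonds form: C2-C1 joins the chlorine-bearing carbon to the terminal alkyne carbon, and N9-C8 joins the phenyl-bearing nitrogen to the alkyne carbon that bears the oxazole ring. A ring of five atoms closes through C2, N6, N9, C8 and C1. In a Kekulé drawing of the product, C2-N6 and C1-C8, both triple on the reactant side, are each a double bond. The orientation as drawn places the phenyl group and the oxazole ring on adjacent atoms of the new ring. Energies, geometries and harmonic frequencies alike come from B3LYP-D3(BJ)/def2-SVP, gas phase; both reaction energies are taken between the separate, relaxed molecules of the two sides, the reactant side's energy being taken off the product side's; throughout this class two molecules become one. For this step the calculation gives a reaction energy of -113.7 kcal/mol in electronic energy and of -108.6 kcal/mol with zero-point energy: its correction is +5.1 kcal/mol. The correction is a change in zero-point energy, the energy that every vibration keeps even at absolute zero: two molecules end as one, so free motion has turned into further vibrations, and the product side holds more zero-point energy. Leaving the class aside and counting all 22,029 computed steps in which two molecules become one, none larger than 28 non-hydrogen atoms, the correction has a median of +4.5 kcal/mol, and four in five lie between +3.4 kcal/mol and +5.6 kcal/mol; for a similar step of a class not counted here: add 4.5 kcal/mol to its electronic reaction energy; margin 1.1 kcal/mol. That margin comes from the classes counted, most of them cycloadditions, and holds less often outside them. Set apart as this class, 384 counted steps show a median correction of +5.8 kcal/mol, with +5.3 kcal/mol to +7.0 kcal/mol for four in five; this step lies under that range. On a further step of the class the estimate of the reaction energy with zero-point energy is its electronic reaction energy plus 5.8 kcal/mol, give or take 1.2 kcal/mol, that range's farthest reach from its median; a margin here is on the correction alone, not on the reaction energy's own accuracy. Worked on this step, the rule by the count of molecules gives -109.2 kcal/mol; computed: -108.6 kcal/mol; 0.6 kcal/mol apart, inside the count's margin of 1.1 kcal/mol. Worked with the class's median, -113.7 kcal/mol plus 5.8 kcal/mol comes to -107.9 kcal/mol, 0.7 kcal/mol from the computed -108.6 kcal/mol, inside the class's margin of 1.2 kcal/mol; of the two the rule by the count of molecules lands nearer; a step beyond the end of the class's range that lies nearer the median can still lie inside the class's margin, which is that range's longer side.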